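How high is the barrier of the step `Cl[C:6]1=[CH:3][CH:8]=[CH:4]C1.c1coc(C[CH:2]=[O:7])n1>>Cl[C@@:6]12C[C@@H:4]([CH:8]=[CH:3]1)[C@H:2](Cc1ncco1)[O:7]2`, and how far does the number differ from level to level?

Two bonds have to form, C4-C2 and C6-O7, and nothing breaks outright as drawn. C6, which carries the chlorine, and C4 are the ends of the diene in the five-membered ring. C2 and O7 are the carbon and the oxygen of the aldehyde group. C2-O7 drops to a single bond. C4-C8 drops to a single bond, C3-C6 drops to a single bond, and C8-C3 rises to a double bond.

The step drawn here, read from left to right, is a hetero-Diels-Alder reaction of a diene with a heterodienophile.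

The geometries come from B3LYP-D3(BJ)/def2-SVP: the saddle point and the minima on both sides were optimised there. At the saddle point the reacting atoms form a ring of six atoms, and its shape is exo. Every other level here is a single point on those geometries. What is the barrier at the geometry's own level, what is the reaction energy, and what do the single points give for each?

Unless something else is named, barriers are counted from the separated molecules and given in electronic energy, in the gas phase, at B3LYP-D3(BJ)/def2-SVP. The calculation gives a 14.8 kcal/mol barrier above the separated molecules, in electronic energy at B3LYP-D3(BJ)/def2-SVP in the gas phase. For the whole step it finds a -11.5 kcal/mol reaction energy between the separate, relaxed molecules of the two sides, in electronic energy at B3LYP-D3(BJ)/def2-SVP in the gas phase.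

The first single point keeps the basis set and changes the functional. It yields an 11.8 kcal/mol barrier above the separated molecules, in electronic energy at PBE0-D3(BJ)/def2-SVP//B3LYP-D3(BJ)/def2-SVP in the gas phase. Its figure for the whole step is a -19.8 kcal/mol reaction energy between the separate, relaxed molecules of the two sides, in electronic energy at PBE0-D3(BJ)/def2-SVP//B3LYP-D3(BJ)/def2-SVP in the gas phase. How far does this barrier stand from the starting figure? Going from B3LYP-D3(BJ)/def2-SVP to PBE0-D3(BJ)/def2-SVP//B3LYP-D3(BJ)/def2-SVP, in electronic energy in the gas phase, lowers the barrier, counted from the separated molecules, by 3.0 kcal/mol.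

The next two single points share one functional and differ in basis set. The first of the pair comes out with an 18.2 kcal/mol barrier above the separated molecules, in electronic energy at M06-2X/6-311+G(d,p)//B3LYP-D3(BJ)/def2-SVP in the gas phase. Its counterpart for the whole step is a -15.3 kcal/mol reaction energy between the separate, relaxed molecules of the two sides, in electronic energy at M06-2X/6-311+G(d,p)//B3LYP-D3(BJ)/def2-SVP in the gas phase. What is the shift here? Going from B3LYP-D3(BJ)/def2-SVP to M06-2X/6-311+G(d,p)//B3LYP-D3(BJ)/def2-SVP, in electronic energy in the gas phase, raises the barrier, counted from the separated molecules, by 3.4 kcal/mol.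

The second of the pair yields a 19.9 kcal/mol barrier above the separated molecules, in electronic energy at M06-2X/def2-TZVP//B3LYP-D3(BJ)/def2-SVP in the gas phase. For the whole step it returns a -13.5 kcal/mol reaction energy between the separate, relaxed molecules of the two sides, in electronic energy at M06-2X/def2-TZVP//B3LYP-D3(BJ)/def2-SVP in the gas phase. And its shift? Going from B3LYP-D3(BJ)/def2-SVP to M06-2X/def2-TZVP//B3LYP-D3(BJ)/def2-SVP, in electronic energy in the gas phase, raises the barrier, counted from the separated molecules, by 5.1 kcal/mol.

One further functional remains, on the basis set of the first of that pair. This single point gives a 19.0 kcal/mol barrier above the separated molecules, in electronic energy at ωB97X-D/6-311+G(d,p)//B3LYP-D3(BJ)/def2-SVP in the gas phase. The whole step stands at a -13.1 kcal/mol reaction energy between the separate, relaxed molecules of the two sides, in electronic energy at ωB97X-D/6-311+G(d,p)//B3LYP-D3(BJ)/def2-SVP in the gas phase. What shift belongs to this last level? Going from B3LYP-D3(BJ)/def2-SVP to ωB97X-D/6-311+G(d,p)//B3LYP-D3(BJ)/def2-SVP, in electronic energy in the gas phase, raises the barrier, counted from the separated molecules, by 4.2 kcal/mol.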